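We start at the reactant end of the path, with the step on the board: `c1ccc(CS[C:4]([O:3][CH2:6][CH:1]=[CH2:8])=[S:7])cc1>>c1ccc(CS[C:4](=[O:3])[S:7][CH2:8][CH:1]=[CH2:6])cc1`. The step drawn here, read from left to right, is a concerted [3,3] rearrangement of an O-allylic thiono compound to the S-allylic thiolo compound.

Let us read the left side atom by atom. C4 carries three neighbours: the sulfur that bears the benzyl group, O3 by a single bond and S7 by a double bond. O3 carries the allyl chain: C6 is the methylene bound to oxygen, C1 is the middle carbon, and C8 is the terminal methylene, double-bonded to C1. On the right side, S7 holds that chain through C8, O3 is double-bonded to C4, and the double bond of the chain lies between C6 and C1. C6 is bound to O3 on the left and C8 to S7 on the right, so the chain changes ends. The sulfur with the benzyl group keeps its two bonds in both drawings, and we can leave that group aside. In the drawing, S7-C8 forms and O3-C6 breaks, C4-O3 rises to a double bond, S7-C4 drops to a single bond, C6-C1 rises to a double bond, and C1-C8 drops to a single bond.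

Now we walk the path, and the conventions go in the corner of the board. The level is B3LYP-D3(BJ)/def2-SVP in the gas phase and the energies are given in electronic energy, unless something else is named; a barrier is counted from the minimum at the reactant end of the path. Charges are IAO charges and bond orders are Wiberg bond orders in the IAO basis.

Our attention goes to the pair S7-C8 and O3-C6. 3% into the stretch of the path in which the bonds change, the electronic energy at B3LYP-D3(BJ)/def2-SVP in the gas phase stands at 13.8 kcal/mol above the minimum at the reactant end of the path; S7-C8 is 2.86 Å long (bond order 0.05), O3-C6 is 1.53 Å long (0.81).

Where does the transition state lie? The transition state lies at 33% of the stretch of the path in which the bonds change. There the reacting atoms form a ring of six atoms, O3, C4, S7, C8, C1 and C6, in the boat shape.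

How high does that saddle point stand? The calculation gives a 23.3 kcal/mol barrier in electronic energy above the minimum at the reactant end of the path at B3LYP-D3(BJ)/def2-SVP in the gas phase. Beside it stands a 28.5 kcal/mol barrier in electronic energy above the minimum at the reactant end of the path at ωB97M-V/def2-TZVP//B3LYP-D3(BJ)/def2-SVP in the gas phase.

How far have the bond changes come at the saddle point? Judged by how far the bond changes have come at the transition state, 40% on average (under 40% early, over 60% late), the transition state is central; the per cent of the stretch says where it lies on the way, which is another measure.

Which of O3-C6 and S7-C8 has come further there? O3-C6 is further along than S7-C8 at the transition state.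

And over the whole stretch, do these two bonds change together or one after the other? Along the path S7-C8 lags behind O3-C6.

At what point of the stretch is each of them half changed? O3-C6 is half changed at 31% of the stretch of the path in which the bonds change, and S7-C8 is half changed at 51% of that stretch. Along the path the bonds change in one stage.

We turn again to S7-C8 and O3-C6, on the other side of the saddle point. 75% into the stretch of the path in which the bonds change, the electronic energy at B3LYP-D3(BJ)/def2-SVP in the gas phase stands at 11.0 kcal/mol above the minimum at the reactant end of the path; S7-C8 is 2.25 Å long (bond order 0.73), O3-C6 is 2.37 Å long (0.06).

The point at 75% of that stretch is not the path's end: its energy stands 24.6 kcal/mol above the minimum at the product end of the path. The calculation puts down a reaction energy in electronic energy between the minima at the two ends of the path at B3LYP-D3(BJ)/def2-SVP in the gas phase that comes to -13.6 kcal/mol.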